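In `[CH:7]#[N+:1][S-:2]` the carbon C7 bears one hydrogen and is triply bonded to N1, and N1 is singly bonded to S2, with a formal positive charge on N1 and a formal negative charge on S2. In `C[CH:9]=[O:5]` the carbon C9 bears a methyl group and a hydrogen and is doubly bonded to O5. The reaction as drawn is `[CH:7]#[N+:1][S-:2].C[CH:9]=[O:5]>>C[C@@H:9]1[S:2][N:1]=[CH:7][O:5]1`. As drawn, from left to right, this step is a 1,3-dipolar cycloaddition of a nitrile sulfide to a carbonyl group.

The nitrile sulfide has two end atoms, C7 and S2, with N1 between them and bonded to each. The hydrogen on C7 is its one substituent, and S2 bears nothing beyond N1. The aldehyde contributes two neighbouring atoms, C9 and O5, and the labels pair them with the two ends: C7 joins O5, and S2 joins C9. Two bonds form between the molecules, C7-O5 and S2-C9. The sulfur therefore ends up on the carbon that carries the methyl group, and the oxygen on the carbon that carries the lone hydrogen of the nitrile sulfide. Two further bonds change in order: O5-C9 drops to a single bond, and C7-N1, drawn triple in the reactant, is drawn double in the product. No bond is drawn as broken, and no hydrogen is drawn as moving to another atom.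

The product `C[C@H:9]1[O:5][CH:7]=[N:1][S:2]1` is a neutral five-membered ring holding oxygen, sulfur and nitrogen. In it, C7 now bears O5 as well as its hydrogen, and C9 now bears S2, O5, the methyl group and a hydrogen, drawn as a stereocentre of one defined configuration. The formal charges on N1 and S2 are gone.

Counted from the separated molecules; in this class two molecules meet at the saddle point; all at B3LYP-D3(BJ)/def2-SVP in the gas phase, the geometries and harmonic frequencies too. The energy that vibrations keep at absolute zero, the zero-point energy, differs between starting point and saddle point: that difference is added. In electronic energy 3.8 kcal/mol, with zero-point energy 5.9 kcal/mol: this reaction's correction comes to +2.1 kcal/mol. In the 42 reactions counted for this class the median correction is +1.2 kcal/mol, four in five from +0.9 kcal/mol to +1.8 kcal/mol. Among these reactions a correction of +1.2 kcal/mol brought the electronic barrier to the one with zero-point energy, within a margin of 0.6 kcal/mol, in at least four cases in five. Here: 5.0 kcal/mol by the sum, 5.9 kcal/mol by the calculation: 0.9 kcal/mol apart, outside the margin.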